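Take `CCC[CH-:2][N+:8](C)(C)[CH2:6][CH3:4]>>CCC[CH2:2][N:8](C)C.[CH2:6]=[CH2:4]` and name the bonds that have to be made and broken: H4-C2 forms, H4-C4 breaks and C6-N8 breaks. The step drawn here, read from left to right, is an alpha',beta elimination of a free ammonium ylide over five centres, the ylide carbon taking the beta hydrogen, giving an alkene and a tertiary amine. What is the reactant, `CCC[CH-:2][N+:8](C)(C)[CH2:6][CH3:4]`? It is one molecule with two formal charges: C2 carries the minus and N8 the plus. C2 bears a propyl chain, one hydrogen and N8. N8 bears C2, two methyl groups and an ethyl group, attached through C6. C4 is the methyl end of that ethyl group, and H4 is one of its three hydrogens. What comes out? You get two neutral molecules, the amine `CCC[CH2:2][N:8](C)C` and ethene `[CH2:6]=[CH2:4]`. C2 now bears two hydrogens, N8 is neutral with three carbon groups, and C4-C6 rises to a double bond. Barriers from the reactant at its lowest located minimum, in electronic energy, in the gas phase, on geometries optimised at B3LYP-D3(BJ)/def2-SVP. Between B3LYP-D3(BJ)/def2-SVP and B3LYP-D3(BJ)/def2-TZVP this step's barrier moves by +1.0 kcal/mol: from 5.5 kcal/mol to 6.5 kcal/mol. Computed alike, 35 steps of its class show a median move of +0.9 kcal/mol; the middle eight tenths reach from +0.4 kcal/mol to +1.4 kcal/mol: this step lies inside that span. An estimate for a next step of the class computed alike: its barrier at B3LYP-D3(BJ)/def2-SVP and the class's median on top, 0.5 kcal/mol either way, for the barrier at B3LYP-D3(BJ)/def2-TZVP; eight of ten or more of the counted steps bear that out. This step's own barriers, 5.5 kcal/mol at B3LYP-D3(BJ)/def2-SVP and 6.5 kcal/mol at B3LYP-D3(BJ)/def2-TZVP, differ by 1.0 kcal/mol; the sum with the median is 6.4 kcal/mol, 0.1 kcal/mol the distance left: within the allowance. This step is itself among the 35 steps counted.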